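The 2-furyl member: `C[C:2]1=[CH:4][C@H:7]2[C:11](=O)[O:8][C@@H:3]1[CH:10]=[C:1]2c1ccco1>>C[c:2]1[cH:4][cH:7][c:1](-c2ccco2)[cH:10][cH:3]1.O=[C:11]=[O:8]`

The trifluoromethyl member: `C[C:2]1=[CH:4][C@H:7]2[C:11](=O)[O:8][C@@H:3]1[CH:10]=[C:1]2C(F)(F)F>>C[c:2]1[cH:4][cH:7][c:1](C(F)(F)F)[cH:10][cH:3]1.O=[C:11]=[O:8]`

Each of the two reactions drawn here, read from left to right, is a retro-Diels-Alder loss of carbon dioxide from the bicyclic adduct of a 2-pyrone and an alkyne.

Same in both: a bicyclic adduct with bridgeheads C3 and C7, joined by three bridges of two atoms each. One bridge is the ester link, with the carbonyl carbon C11 on C7 and the ring oxygen O8 on C3. The second bridge is the double bond C4-C2, with a methyl group on C2. The third bridge is the double bond C1-C10. Both reactions break the same two bonds: C7-C11 and C3-O8. No new bond forms between atoms that were apart. The ester bridge leaves as carbon dioxide, and O8-C11 rises to a double bond. C7-C4, C7-C1, C2-C3 and C3-C10 gain double-bond character, and the carbon ring C1, C10, C3, C2, C4, C7 ends up as a benzene ring.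

The one thing changed is the group on C1: a furan ring attached through its carbon next to the ring oxygen in the 2-furyl member, a carbon bearing three fluorines in the trifluoromethyl member. C1 keeps its three neighbours, C7, C10 and that group. So the group sits next to a reacting atom, C7, whose bond to C11 breaks. The other product is the benzene ring itself, carrying the methyl group on C2 and the varied group on C1, opposite each other across the ring.

The zero of both barriers is the reactant at its lowest located minimum; the barriers are given in electronic energy, all of them at B3LYP-D3(BJ)/def2-SVP; gaps of 1.0 kcal/mol or less are left uncalled; no structure is optimised anew in the solvent model: the geometries are the gas-phase ones.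

The 2-furyl member comes to a barrier of 15.1 kcal/mol in the gas phase, the trifluoromethyl member to one of 16.1 kcal/mol; with 1.0 kcal/mol between the two, the barriers are too close to call.

The 2-furyl member's barrier stands at 14.2 kcal/mol and the trifluoromethyl member's at 15.6 kcal/mol in a conductor-like polarizable continuum model of toluene: the 2-furyl member has the lower barrier, by 1.4 kcal/mol.

Set against the gas phase, the conductor-like model of toluene moves the 2-furyl member's barrier by -0.9 kcal/mol and the trifluoromethyl member's by -0.5 kcal/mol: the gap (the trifluoromethyl member's barrier less the 2-furyl member's) goes from +1.0 kcal/mol to +1.4 kcal/mol and so moves by 0.4 kcal/mol.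

For the 329 pairs counted in this class, which 247 reactions make up, a gap moves by 0.2 kcal/mol in the median where a barrier moves by 0.5 kcal/mol (sizes alone), and by 0.4 kcal/mol or less in eight pairs of ten; of the 129 pairs whose gap is called in the gas phase, the order in the conductor-like model of toluene is the same in 115, the reverse in none and too close to call in 14; this pair is one of those counted.

When a further pair of the class is taken up, the gap in the conductor-like model of toluene is usually found within 0.4 kcal/mol of the gap in the gas phase; the barriers themselves move at least twice as far: 0.5 kcal/mol in the median against 0.2 kcal/mol; the 0.4 kcal/mol comes from the spread of the gaps' moves and says nothing of the error of the continuum model.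

This pair's gap moves by 0.4 kcal/mol, within the allowance of 0.4 kcal/mol; in the gas phase the two are too close to call; in the conductor-like model of toluene the 2-furyl member has the lower barrier.

How often such an estimate holds was counted on some computed cases of the class; for further cases it may hold less often.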